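How high is the barrier for `COC(=O)C[C:9]1=[N:7][C@H:6](C)[CH2:4]1>>COC(=O)C[C:9](/[N:7]=[CH:6]/C)=[CH2:4]`, and how far does that number differ from one level of theory to another?

Start with the bonds, by their labels. C4-C6 breaks. C4-C9 rises to a double bond, N7-C6 rises to a double bond, and C9-N7 drops to a single bond. Read the drawing from left to right: the reactant is a four-membered ring with one nitrogen in it. The methyl group stands on C6, and the side chain with the ester group stands on C9. On the right, the chain is open, and C4 has become a methylene end. The step drawn here, read from left to right, is a four-electron ring opening of a 1-azetine.

Now for the energies. The saddle point and the minima on both sides were optimised at B3LYP-D3(BJ)/def2-SVP, and each further level in this answer is a single point on those geometries. That leaves three questions for us. How high is the saddle point above the ring? Where does the open chain lie relative to the ring? How far do these two numbers differ between levels?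

Energies are given in electronic energy at B3LYP-D3(BJ)/def2-SVP in the gas phase, unless something else is named, and a barrier is counted from the reactant at its lowest located minimum. For the ring opening, the calculation finds a barrier in electronic energy above the reactant at its lowest located minimum at B3LYP-D3(BJ)/def2-SVP in the gas phase that comes to 33.1 kcal/mol. The two ends of the step are separated by a -6.6 kcal/mol reaction energy in electronic energy between the separate, relaxed molecules of the two sides at B3LYP-D3(BJ)/def2-SVP in the gas phase.

Next comes a barrier in electronic energy above the reactant at its lowest located minimum at B3LYP/6-31G(d)//B3LYP-D3(BJ)/def2-SVP in the gas phase that comes to 34.1 kcal/mol. The two ends of the step come out with a -4.9 kcal/mol reaction energy in electronic energy between the separate, relaxed molecules of the two sides at B3LYP/6-31G(d)//B3LYP-D3(BJ)/def2-SVP in the gas phase. Going from B3LYP-D3(BJ)/def2-SVP to B3LYP/6-31G(d)//B3LYP-D3(BJ)/def2-SVP, in electronic energy in the gas phase, moves the barrier, counted from the reactant at its lowest located minimum, by 1.0 kcal/mol, which counts as about the same.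

Then we ask the same two questions again. Opening the ring now costs a barrier in electronic energy above the reactant at its lowest located minimum at M06-2X/6-31G(d)//B3LYP-D3(BJ)/def2-SVP in the gas phase that comes to 37.4 kcal/mol. For the two ends, the result is a -2.4 kcal/mol reaction energy in electronic energy between the separate, relaxed molecules of the two sides at M06-2X/6-31G(d)//B3LYP-D3(BJ)/def2-SVP in the gas phase. Going from B3LYP-D3(BJ)/def2-SVP to M06-2X/6-31G(d)//B3LYP-D3(BJ)/def2-SVP, in electronic energy in the gas phase, raises the barrier, counted from the reactant at its lowest located minimum, by 4.3 kcal/mol.

What happens when the basis set is changed, giving M06-2X/def2-TZVP? The ring opening has a barrier in electronic energy above the reactant at its lowest located minimum at M06-2X/def2-TZVP//B3LYP-D3(BJ)/def2-SVP in the gas phase that comes to 35.4 kcal/mol. Its two ends are separated by a -4.7 kcal/mol reaction energy in electronic energy between the separate, relaxed molecules of the two sides at M06-2X/def2-TZVP//B3LYP-D3(BJ)/def2-SVP in the gas phase. Going from B3LYP-D3(BJ)/def2-SVP to M06-2X/def2-TZVP//B3LYP-D3(BJ)/def2-SVP, in electronic energy in the gas phase, raises the barrier, counted from the reactant at its lowest located minimum, by 2.3 kcal/mol.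

Last comes a barrier in electronic energy above the reactant at its lowest located minimum at ωB97M-V/def2-TZVP//B3LYP-D3(BJ)/def2-SVP in the gas phase that comes to 35.6 kcal/mol. The two ends stand at a -3.0 kcal/mol reaction energy in electronic energy between the separate, relaxed molecules of the two sides at ωB97M-V/def2-TZVP//B3LYP-D3(BJ)/def2-SVP in the gas phase. Going from B3LYP-D3(BJ)/def2-SVP to ωB97M-V/def2-TZVP//B3LYP-D3(BJ)/def2-SVP, in electronic energy in the gas phase, raises the barrier, counted from the reactant at its lowest located minimum, by 2.6 kcal/mol.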